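`CO[C:9](=[CH2:4])[O:5][CH2:1][C:7]#[C:8]c1ccc(C#N)cc1>>CO[C:9]([CH2:4][C:8](c1ccc(C#N)cc1)=[C:7]=[CH2:1])=[O:5]`

`CO[C:9](=[CH2:4])[O:5][CH2:1][C:7]#[C:8]C1CCCC1>>CO[C:9]([CH2:4][C:8](C1CCCC1)=[C:7]=[CH2:1])=[O:5]`

Read from left to right, both reactions drawn here are of one class: each is a propargyl Claisen-type [3,3]-sigmatropic rearrangement to an allene.

One change separates the two: the group on C8. In the 4-cyanophenyl member, C8 carries a benzene ring with a cyano group on the ring position opposite the point of attachment. In the cyclopentyl member, C8 carries a saturated ring of five carbons, joined through one of them. The rest of the drawing is common to both. Each reactant is a ketene acetal: C9 is double-bonded to the methylene carbon C4 and carries a methoxy group and O5. O5 leads on to the methylene carbon C1, and C1 is bonded to C7, which is joined by a triple bond to C8.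

Across the arrow, C4-C8 forms and O5-C1 breaks. C9-O5 rises to a double bond, C1-C7 rises to a double bond, and C4-C9 drops to a single bond. C7-C8 is drawn triple in the reactant and double in the product. At the transition state the reacting atoms C4, C9, O5, C1, C7 and C8 form a ring of six atoms. The changed group stands directly on a reacting atom: C8 is one end of the new bond C4-C8. The cyano group of the 4-cyanophenyl member lies further off, across the benzene ring. Each product is an allene made up of C1, C7 and C8, with C1 as its terminal methylene. C8 bears the varied group and C4, and C4 links it to C9, the carbonyl carbon of a methyl ester whose carbonyl oxygen is O5.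

The barriers are given in electronic energy, in the gas phase; the zero of both barriers is the reactant at its lowest located minimum; each structure is the one optimised at B3LYP-D3(BJ)/def2-SVP, whatever the level of its energy; at 1.0 kcal/mol or less a gap counts as too close to call.

The 4-cyanophenyl member comes to a barrier of 25.7 kcal/mol at B3LYP/def2-SVP, the cyclopentyl member to one of 23.4 kcal/mol; the cyclopentyl member's is the lower by 2.3 kcal/mol.

At B3LYP-D3(BJ)/def2-SVP the barrier is 22.4 kcal/mol for the 4-cyanophenyl member and 22.0 kcal/mol for the cyclopentyl member; at 0.4 kcal/mol apart the two are too close to call.

With the change of level the 4-cyanophenyl member's barrier moves by -3.3 kcal/mol and the cyclopentyl member's by -1.4 kcal/mol; the gap, the cyclopentyl member's barrier less the 4-cyanophenyl member's, goes from -2.3 kcal/mol to -0.4 kcal/mol: a move of 1.9 kcal/mol.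

Among 100 counted pairs that 73 reactions of the class form, a gap moves by 0.7 kcal/mol in the median where a barrier moves by 3.0 kcal/mol (sizes alone), and by 1.1 kcal/mol or less in eight pairs of ten; taken over the 80 pairs whose gap is called at B3LYP/def2-SVP: the same order at B3LYP-D3(BJ)/def2-SVP in 66, the other order in 3, too close to call in 11; this pair is among those counted.

When a further pair of the class is taken up, take the gap at B3LYP/def2-SVP as the estimate of the gap at B3LYP-D3(BJ)/def2-SVP, usually to within 1.1 kcal/mol; against a gap's 0.7 kcal/mol, a barrier's own median move is 3.0 kcal/mol: twice as much or more; what is counted is what the change of level does to a pair's gap, not the error of either level.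

The gap of this pair moves by 1.9 kcal/mol, which lies beyond the 1.1 kcal/mol that covers eight cases of ten; the pair's order, called at B3LYP/def2-SVP, comes too close to call at B3LYP-D3(BJ)/def2-SVP.

How often such an estimate holds was counted on some computed cases of the class; for further cases it may hold less often.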